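How much does the barrier of this step depend on the calculation behind it, and what do I allow for on a next step of its kind?

Let us begin with the groups on and next to the reacting atoms. In `CC(C)[C:6]([C:7](C)=[O:5])=[C:8]=[O:9]`, C6 bears an isopropyl group and is bonded to two further carbons, C7 and C8. C7 carries a methyl group and a double bond to O5. C8 has two double bonds, one to C6 and one to O9, and bears nothing else. The other molecule, `[CH:3]#[CH:2]`, has no group at all at its reacting atoms: C3 and C2 share a triple bond, and each bears one hydrogen. The whole reaction as drawn is `CC(C)[C:6]([C:7](C)=[O:5])=[C:8]=[O:9].[CH:3]#[CH:2]>>CC(C)[c:6]1[c:7](C)[o:5][cH:3][cH:2][c:8]1=[O:9]`.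

As drawn, from left to right, this step is a [4+2] cycloaddition of an alpha-oxoketene with an alkyne to a 4H-pyran-4-one.

Look at the oxoketene as a chain of four atoms: O5, C7, C6, C8, with O5 and C8 as its two ends. The alkyne brings in its two carbons, and each end of the chain takes one of them. Two bonds form: O5-C3 and C8-C2. Inside the chain, the drawn double bonds change places. C7-C6 rises to a double bond, while O5-C7 drops to a single bond and C6-C8 drops to a single bond. The triple bond C3-C2 drops to a double bond. What is new in the product is a six-membered ring with one oxygen in it: O5 now bears two carbons, C8 carries O9 as a ring carbonyl, and C3 and C2 each keep their hydrogen.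

Barriers from the separated molecules, in electronic energy, in the gas phase, on geometries optimised at B3LYP-D3(BJ)/def2-SVP. This step's barrier reads 24.0 kcal/mol at B3LYP/def2-SVP and 18.7 kcal/mol at B3LYP-D3(BJ)/def2-SVP, a move by -5.3 kcal/mol. The 127 steps of its class computed alike show -6.0 kcal/mol in the median for that change, eight of ten between -6.9 kcal/mol and -5.2 kcal/mol: this step lies inside that span. The barrier at B3LYP/def2-SVP with the class's median added came within 0.9 kcal/mol of the barrier at B3LYP-D3(BJ)/def2-SVP in eight of ten or more of these steps: allow for as much on a next step of the class. For this step the sum is 18.0 kcal/mol and the barrier at B3LYP-D3(BJ)/def2-SVP 18.7 kcal/mol: 0.7 kcal/mol apart, within the allowance; without the median added the miss is 5.3 kcal/mol; this step is itself among the 127 steps counted.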